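How does the aryl ring move from oxygen to sulfur in this molecule, and how high is the climb on the way?

Good question, and we can take it slowly. Let us start at the reactant end of the path, where every bond stands as drawn in `C[C:8](=[S:3])[O:6][c:5]1ccccc1-c1cccc(C#N)c1`. Read that structure from the left. A methyl group is bonded to C8, and C8 carries a double bond to S3 and a single bond to O6. O6 in turn is bonded to C5, a carbon of a benzene ring. The ring carbon next to C5 carries a second benzene ring, and that second ring bears a cyano group in the meta position. S3 at this end is bonded to C8 alone, and C5 has O6 as its one neighbour outside the ring.

Now set the two sides next to each other, with labels on the reacting atoms: `C[C:8](=[S:3])[O:6][c:5]1ccccc1-c1cccc(C#N)c1>>C[C:8]([S:3][c:5]1ccccc1-c1cccc(C#N)c1)=[O:6]`. On the right, S3 stands between C8 and C5, and O6 is bonded to C8 alone. As drawn, from left to right, this step is a 1,3 shift of an aryl group from oxygen to sulfur in O-aryl thiono compounds. Reading the drawing bond by bond, C5-S3 forms and C5-O6 breaks. In the same step O6-C8 rises to a double bond and C8-S3 drops to a single bond. The methyl group, both benzene rings and the cyano group keep their bonds as drawn. So the atoms to watch are C5, O6, C8 and S3.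

Two conventions are needed for the numbers to come. Energies are given in electronic energy at B3LYP-D3(BJ)/def2-SVP in the gas phase and a barrier is counted from the minimum at the reactant end of the path, unless something else is named. Bond orders are Wiberg bond orders in the IAO basis.

Now let us walk along the path. Where does the transition state lie? The transition state is reached at 50% of the stretch of the path in which the bonds change. Look at C5 and its distances to S3 and O6: 50% into the stretch of the path in which the bonds change, the electronic energy at B3LYP-D3(BJ)/def2-SVP in the gas phase stands at 41.5 kcal/mol above the minimum at the reactant end of the path; C5-S3 is 2.30 Å long (bond order 0.54), C5-O6 is 1.88 Å long (0.43).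

How high is the barrier? The calculation gives a 41.5 kcal/mol barrier at B3LYP-D3(BJ)/def2-SVP in the gas phase, in electronic energy, above the minimum at the reactant end of the path. Beside it stands a 44.0 kcal/mol barrier at ωB97M-V/def2-TZVP//B3LYP-D3(BJ)/def2-SVP in the gas phase, in electronic energy, above the minimum at the reactant end of the path.

How far have the forming and breaking bonds come at the transition state? At the transition state the two forming and breaking bonds stand, on average, at 54% of their change in bond order; under 40% counts as early and over 60% as late, so it is central; the per cent of the stretch measures something else, the place on the way. Along the path the bonds change in one stage.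

Then look again at C5-S3 and C5-O6: 96% into the stretch of the path in which the bonds change, the electronic energy at B3LYP-D3(BJ)/def2-SVP in the gas phase stands at 17.2 kcal/mol above the minimum at the reactant end of the path; C5-S3 is 2.00 Å long (bond order 0.93), C5-O6 is 2.26 Å long (0.05). From the point at 96% of that stretch the energy has 26.7 kcal/mol yet to fall to the minimum at the product end of the path. The step as a whole shows a reaction energy of -9.5 kcal/mol at B3LYP-D3(BJ)/def2-SVP in the gas phase, in electronic energy, between the minima at the two ends of the path.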